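What can be read off the drawing alone? The reactant is `C[CH:4](N)[NH:2][C:5](C)(C)[CH2:1]C`. C4 carries a methyl group, an amino group, the hydrogen H4 and the nitrogen N2. N2 links C4 to C5. C5 bears two methyl groups and an ethyl group, and C1 is the methylene carbon of that ethyl group. The products are `C/[C:4](N)=[NH+:2]\[C-:5](C)C` and ethane, `C[CH3:1]`. To get from one side to the other, C5-C1 breaks, C4-H4 breaks and C1-H4 forms. The reacting atoms C1, C5, N2, C4 and H4 make up a ring of five atoms at the transition state. In the product that keeps the nitrogen atoms, as drawn, N2 carries a positive formal charge and C5 a negative one.

What would somebody with only these structures say? The forecaster reasoned that the small ring through which the hydrogen travels and the charge-separated product should both make the barrier very high. It reasoned that the amino group on C4 would help only a little. The forecaster thought that so costly a step should have a late transition state, close to the product. On the sequence, the forecaster argued that C5-C1 would have to stretch a good deal before C1 could take up the hydrogen. It expected C4-H4 to lengthen before C1-H4 closed up, and it pictured the path as running in two stages through one transition state.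

Each of these claims needs a number. What do the numbers mean? On the energies, what follows is electronic energy at B3LYP-D3(BJ)/def2-SVP in the gas phase wherever nothing else is named, with each barrier counted from the minimum at the reactant end of the path. On the bonds, the bond orders are of Wiberg's kind, in the IAO basis.

Where do the three bonds stand in the middle of the stretch? The thing to look at is the gap between C5 and C1 and the position of H4 between its two carbons: 51% into the stretch of the path in which the bonds change, the electronic energy at B3LYP-D3(BJ)/def2-SVP in the gas phase stands at 66.6 kcal/mol above the minimum at the reactant end of the path; C1-H4 is 1.81 Å long (bond order 0.12), C5-C1 is 2.47 Å long (0.55), C4-H4 is 1.13 Å long (0.80).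

Where on this stretch does the top lie? By the calculation, the transition state comes at 68% of the stretch of the path in which the bonds change. On its position: the blind forecast that the transition state would be late does not hold: judged by how far the bond changes have come, the transition state is central.

How high is that top? The path's own level yields a barrier of 75.9 kcal/mol in electronic energy above the minimum at the reactant end of the path at B3LYP-D3(BJ)/def2-SVP in the gas phase. A second functional on the same geometry puts it at a barrier of 85.1 kcal/mol in electronic energy above the minimum at the reactant end of the path at ωB97M-V/def2-TZVP//B3LYP-D3(BJ)/def2-SVP in the gas phase. As to the height, the blind forecast of 70.0 kcal/mol for the barrier in electronic energy above the minimum at the reactant end of the path at B3LYP-D3(BJ)/def2-SVP in the gas phase was 5.9 kcal/mol too low.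

What does the molecule look like just past the top? Again the question is where H4 sits and what is left between C5 and C1: 75% into the stretch of the path in which the bonds change, the electronic energy at B3LYP-D3(BJ)/def2-SVP in the gas phase stands at 71.2 kcal/mol above the minimum at the reactant end of the path; C1-H4 is 1.21 Å long (bond order 0.72), C5-C1 is 2.58 Å long (0.14), C4-H4 is 1.62 Å long (0.23).

Does the hydrogen leave one carbon ahead of its arrival at the other? For the bond to the old carbon, C4-H4 reaches half of its change at 68% of the stretch of the path in which the bonds change. For the bond to the new carbon, C1-H4 reaches half of its change at 68% of that stretch. The blind forecast that C4-H4 would change before C1-H4 along the path does not hold: along the path C4-H4 and C1-H4 change together.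

There remains the carbon-carbon bond, for which C5-C1 reaches half of its change at 58% of the stretch of the path in which the bonds change. And how many stages does the whole path have? The blind forecast that the path would run in two stages does not hold: the path has a single stage.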